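In the drawn structures `c1([c:3](c2c(nc(s2)Sc2nc3c(ncnc3n2CCCC)N)cc1)[Cl:8])Cl.c1[c:9](cccc1)[O-:1]>>c1(Sc2sc3[c:3]([O:1][c:9]4ccccc4)c(Cl)ccc3n2)nc2c(N)ncnc2n1CCCC.[Cl-:8]`, the carbon labelled C3 belongs to a six-membered ring and bears Cl8. Its two ring neighbours are a carbon with a second chlorine and the fusion carbon that carries the ring sulfur. Through a sulfur bridge, the fused ring system of the substrate also carries a second heterocycle with a butyl group and an amino group, and none of those atoms is labelled. O1 is the formally charged oxygen of the phenoxide, bonded to C9 of its ring. One bond forms, C3-O1, and one breaks, C3-Cl8, and chloride appears among the products.

What happens here is an attack by an anion at an aromatic carbon that bears a halogen.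

The forecaster judged phenoxide to be a weak nucleophile. It expected the neighbouring chlorine and the heteroaryl framework to help through induction and polarisability. The forecaster reasoned that the ring would have no nitro-like acceptor, and that disrupting the aromatic ring would therefore be costly. The forecaster expected a carbon-oxygen bond substantially formed at the saddle point since it judged the nucleophile weak. It pictured one saddle point with chloride starting to depart and the carbon-chlorine bond elongated.

Charges and Wiberg bond orders are from GFN2-xTB. In the reactant, the computation returns a C3-Cl8 separation of 1.72 Å at the start of the path. The computed saddle point has C3-O1 measuring 1.78 Å and C3-Cl8 at 1.79 Å in the transition structure. The forecast of 1.82 Å for C3-O1 came out 0.04 Å too long. On the carbon-chlorine side, the guess of 2.12 Å for C3-Cl8 ended up 0.33 Å too long. The same saddle point carries a bond order of 0.49 for C3-O1 beside a bond order of 0.91 for C3-Cl8. The oxygen's bond to its own ring shows a bond order of 1.18 for C9-O1. In the product, the calculation places C3-O1 at 1.37 Å in the path's last minimum.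

How does charge divide between the two partners at the transition state? The phenoxide has given up charge at the transition state, and the substrate has taken up charge at the transition state.

How high is the step, then?

A neural network potential named OrbMol v2 supplied the energies and geometries.

Energies are gas-phase free energy (298 K and 1 atm, low modes treated after Grimme), measured from the complex of the two partners, save where noted. For this step the calculation arrives at a barrier of 16.7 kcal/mol. The blind forecast of 27.0 kcal/mol for the barrier turned out 10.3 kcal/mol too high. On the product side stands a -24.9 kcal/mol reaction energy, from one end of the path to the other, the products staying together as one complex. The path was followed from one starting conformer. The potential mimics ωB97M-V/def2-TZVPD. The energy of the saddle point was lowered by three tenths of a kcal/mol, to match DFT on related steps.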